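`C[CH:8]=[C:1]=O.CC(C)(C)C[CH:7]=[O:2]`

Two bonds have to form in this step, C8-C7 and C1-O2, and two others have to lose order: C8-C1 drops to a single bond, and C7-O2 drops to a single bond. The reaction as a whole is `C[CH:8]=[C:1]=O.CC(C)(C)C[CH:7]=[O:2]>>CC(C)(C)C[C@H:7]1[C@H:8](C)[C:1](=O)[O:2]1`. The ketene `C[CH:8]=[C:1]=O` brings C8 and C1. C1 stands between C8 and a terminal oxygen, with a double bond to each, and C8 carries a methyl group and a hydrogen. The aldehyde `CC(C)(C)C[CH:7]=[O:2]` brings C7 and O2. C7 carries a hydrogen and a neopentyl group beside its double bond to O2. Each new bond joins an atom of one partner to an atom of the other, so the two molecules become linked at both ends of a pair of double bonds. The product `CC(C)(C)C[C@H:7]1[C@H:8](C)[C:1](=O)[O:2]1` holds a four-membered ring. Its members are C7, C8, C1 and O2, in that sequence around the ring. C1 keeps the terminal oxygen as a carbonyl oxygen, C8 keeps its methyl group, and C7 keeps its neopentyl group.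

Three questions stand open. Where on the path does the transition state lie? How high is it? Do the two new bonds change together or one after the other?

For the energies that now come in, the level is B3LYP-D3(BJ)/def2-SVP in the gas phase and the energies are given in electronic energy, unless something else is named; a barrier is counted from the complex of the two partners. For the state of the bonds, the bond orders are of Wiberg's kind, in the IAO basis. Along the path, the quantities to watch are the distances of the two new bonds, C8-C7 and C1-O2, with their bond orders beside them. 25% into the stretch of the path in which the bonds change, the electronic energy at B3LYP-D3(BJ)/def2-SVP in the gas phase stands at 22.3 kcal/mol above the complex of the two partners; C8-C7 is 2.55 Å long (bond order 0.14), C1-O2 is 1.85 Å long (0.34).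

The next thing to locate is the summit of the path. In the calculation, the transition state comes at 35% of the stretch of the path in which the bonds change, and judged by how far the bond changes have come, the transition state is central. For its height, the calculation finds a barrier of 24.3 kcal/mol in electronic energy above the complex of the two partners at B3LYP-D3(BJ)/def2-SVP in the gas phase, and beside it stands a barrier of 27.0 kcal/mol in electronic energy above the complex of the two partners at ωB97M-V/def2-TZVP//B3LYP-D3(BJ)/def2-SVP in the gas phase.

The two new bonds can now be taken one at a time, each with its own mark on the stretch. Computed along the path, C8-C7 reaches half of its change at 47% of the stretch of the path in which the bonds change, and C1-O2 reaches half of its change at 34% of that stretch. As for the form of the whole profile, the path has a single stage.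

The product end of the stretch remains to be looked at. There the same two atom pairs, now in the ring of the product, are what to read. 97% into the stretch of the path in which the bonds change, the electronic energy at B3LYP-D3(BJ)/def2-SVP in the gas phase stands at 6.3 kcal/mol below the complex of the two partners; C8-C7 is 1.68 Å long (bond order 0.92), C1-O2 is 1.37 Å long (1.00).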